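I start from the drawing and from what each reacting carbon carries: `CC[C:7]1=[CH:8][C:9](=O)[C@H:3]1Cl>>CC/[C:7]([CH:8]=[C:9]=O)=[CH:3]/Cl`. The step drawn here, read from left to right, is an electrocyclic ring opening of a cyclobutenone to a vinylketene. The reactant has a four-membered ring made of carbon alone. C3 carries a chlorine and a hydrogen, and it is the one stereocentre in the molecule. C7 carries the ethyl group. C8 carries a single hydrogen. C9 is the ketone carbon and carries the oxygen. Going round the ring, C7 is double-bonded to C8, C8 is singly bonded to C9, C9 is singly bonded to C3, and C3 is singly bonded back to C7. The carbon with the chlorine therefore stands between the ketone carbon and the carbon with the ethyl group. The molecule is neutral, and the product has the same atoms in a new arrangement.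

Four bonds change in this step. C9-C3 breaks, and this is the bond that opens the ring. C9-C8 rises to a double bond. C7-C3 rises to a double bond. C8-C7 drops to a single bond. No bond forms between atoms that were apart in the reactant. The ethyl group, the chlorine and the oxygen stay on the carbons that held them. What is new in the open chain is a ketene unit, with C9 bearing the oxygen and C8 its hydrogen, and an alkene end at C3, which bears the chlorine and a hydrogen and is no longer a stereocentre. As drawn, the chlorine and the ethyl group are trans across the new double bond.

Geometries from B3LYP-D3(BJ)/def2-SVP; on them electronic energies in the gas phase, barriers from the reactant at its lowest located minimum. Between B3LYP-D3(BJ)/def2-SVP and ωB97M-V/def2-TZVP this step's barrier moves by +2.5 kcal/mol: from 33.7 kcal/mol to 36.2 kcal/mol. Eight of ten of the 578 steps of its class computed alike show a move between +2.4 kcal/mol and +4.4 kcal/mol, with a median of +3.4 kcal/mol: this step lies inside that span. For a next step of this class computed alike: add the class's median to the barrier at B3LYP-D3(BJ)/def2-SVP and allow for 1.0 kcal/mol: so near the sum came to the barrier at ωB97M-V/def2-TZVP in eight of ten or more of these steps. For this step too the sum came within the allowance: 37.1 kcal/mol, 0.9 kcal/mol from its barrier at ωB97M-V/def2-TZVP.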